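`N#C[C:6]#[N+:9][O-:1].N#C[C:2]1=[CH:7]CCC1=O`

Five atoms make up the ring in which the bonds change: O1, N9 and C6 of `N#C[C:6]#[N+:9][O-:1]`, and C2 and C7 of the ring alkene `N#C[C:2]1=[CH:7]CCC1=O`. O1, N9 and C6 are joined in a row in one partner, with a cyano group on C6. C2 and C7 share the double bond of the other partner, and C2 carries a cyano group and stands next to the ketone carbon.

Which bonds must change to reach `N#C[C:6]1=[N:9][O:1][C@@H:7]2CCC(=O)[C@:2]12C#N`? C6-C2 forms and O1-C7 forms, so a ring closes onto the carbocycle that is already there. C6-N9 drops to a double bond, and C2-C7 drops to a single bond.

How high is the saddle point of this step, and what does a number called the barrier stand for? A convention comes before any value: what follows is electronic energy at ωB97M-V/def2-TZVP on geometries from B3LYP-D3(BJ)/def2-SVP in the gas phase wherever nothing else is named, with each barrier counted from the separated molecules.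

What is the climb in that convention? The calculation finds a 14.8 kcal/mol barrier in electronic energy above the separated molecules at ωB97M-V/def2-TZVP//B3LYP-D3(BJ)/def2-SVP in the gas phase.

What does the zero-point energy do to it? With that term included the result is a 14.9 kcal/mol barrier in electronic energy with zero-point energy above the separated molecules at ωB97M-V/def2-TZVP//B3LYP-D3(BJ)/def2-SVP in the gas phase.

And the enthalpy? The same saddle point then stands for a 14.4 kcal/mol barrier in enthalpy above the separated molecules at ωB97M-V/def2-TZVP//B3LYP-D3(BJ)/def2-SVP in the gas phase.

How does this step look in free energy? The harmonic treatment yields a 26.4 kcal/mol barrier in free energy (harmonic, 1 atm) above the separated molecules at ωB97M-V/def2-TZVP//B3LYP-D3(BJ)/def2-SVP in the gas phase. The free energy of activation is the difference in free energy between the transition state and the chosen starting point, and it is the quantity that enters a rate expression.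

Does the handling of the low modes matter? Treated after Grimme, the step has a 26.9 kcal/mol barrier in free energy (low modes after Grimme, 1 atm) above the separated molecules at ωB97M-V/def2-TZVP//B3LYP-D3(BJ)/def2-SVP in the gas phase.

Which standard state is meant? With the other standard state the harmonic value becomes a 24.5 kcal/mol barrier in free energy (harmonic, 1 M) above the separated molecules at ωB97M-V/def2-TZVP//B3LYP-D3(BJ)/def2-SVP in the gas phase.

From where is all this counted? The two partners can meet in a complex ahead of the saddle point, and this complex is a starting point of its own. Computed from there, the step shows a 20.9 kcal/mol barrier in electronic energy above the complex of the two partners at ωB97M-V/def2-TZVP//B3LYP-D3(BJ)/def2-SVP in the gas phase.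

What is the free energy from the same complex? There the saddle point has a 23.6 kcal/mol barrier in free energy (harmonic, 1 M) above the complex of the two partners at ωB97M-V/def2-TZVP//B3LYP-D3(BJ)/def2-SVP in the gas phase.

How far apart do the two zeros lie on the level of the geometries? There, counted from the complex of the two partners the barrier in electronic energy at B3LYP-D3(BJ)/def2-SVP in the gas phase is 7.2 kcal/mol higher than counted from the separated molecules. Keep basis-set superposition in mind: with a double-zeta basis, partners that sit close use each other's basis functions, so the complex and the saddle point both come out a few kcal/mol too low relative to the separated molecules.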